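`C[Si](C)(C)[N:9]=[N+:3]=[N-:8].N#C[C:1]#[C:6]C#N>>C[Si](C)(C)[n:9]1[n:3][n:8][c:6](C#N)[c:1]1C#N`

`Clc1cccc([N:9]=[N+:3]=[N-:8])c1.N#C[C:1]#[C:6]C#N>>N#C[c:1]1[n:9](-c2cccc(Cl)c2)[n:3][n:8][c:6]1C#N`

The two reactions drawn here belong to one class: read from left to right, each is a 1,3-dipolar cycloaddition of an azide to an alkyne.

In the trimethylsilyl member and the 3-chlorophenyl member alike, the alkyne partner is the same molecule: a chain of four carbon atoms capped at each end by a nitrogen atom, in which the inner carbons C1 and C6 are joined by a triple bond and each carries a cyano group. The reacting part of the azide partner is also common to both: a chain of three nitrogen atoms, N9, N3 and N8, drawn with a formal positive charge on N3 and a formal negative charge on N8.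

Two bonds form in both members, N9-C1 and N8-C6. As drawn, no atom parts from a neighbour: N9-N3, N3-N8 and C1-C6 remain as links of the new ring. Each product is a triazole, a five-membered ring of three nitrogen atoms and two carbon atoms. Going round it, the sequence is N9, N3, N8, C6, C1, and the two cyano groups remain on C6 and C1.

The one change is the group on N9, and it sits directly on a reacting atom, an atom that takes on a new bond, N9-C1. In the trimethylsilyl member that group is a silicon atom bearing three methyl groups, attached to N9 through silicon. In the 3-chlorophenyl member it is a benzene ring attached to N9 through one ring carbon, with a chlorine atom at the meta position to that carbon. In each product the group remains on N9, a ring atom bonded to N3 and C1.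

Electronic energy and the gas phase apply to every barrier here; a gap is called only where it is larger than 1.0 kcal/mol; the two barriers have the same kind of zero: the separated molecules; the energies at both levels rest on the geometries optimised at B3LYP-D3(BJ)/def2-SVP.

At B3LYP-D3(BJ)/def2-SVP, the trimethylsilyl member has a barrier of 11.0 kcal/mol and the 3-chlorophenyl member one of 13.1 kcal/mol, a gap of 2.1 kcal/mol with the trimethylsilyl member as the lower.

At ωB97M-V/def2-TZVP the calculation gives 15.1 kcal/mol for the trimethylsilyl member and 16.8 kcal/mol for the 3-chlorophenyl member; between the two lies a gap of 1.7 kcal/mol, the trimethylsilyl member being the lower.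

Between B3LYP-D3(BJ)/def2-SVP and ωB97M-V/def2-TZVP the two barriers move by +4.1 kcal/mol (the trimethylsilyl member) and +3.7 kcal/mol (the 3-chlorophenyl member); the gap between the two, counted as the 3-chlorophenyl member's barrier less the trimethylsilyl member's, changes from +2.1 kcal/mol to +1.7 kcal/mol, by 0.4 kcal/mol.

Over 510 counted pairs, made of 385 reactions of this class, by size, the median move is 6.0 kcal/mol for a barrier and 0.3 kcal/mol for a gap, and eight gaps of ten move by 0.7 kcal/mol or less; 267 of the pairs have a gap that is called at B3LYP-D3(BJ)/def2-SVP: at ωB97M-V/def2-TZVP the order is kept in 231 of these, turned round in 1 and too close to call in 35; this pair is one of those counted.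

Should a further pair of this class come up, the gap at ωB97M-V/def2-TZVP is estimated as the gap at B3LYP-D3(BJ)/def2-SVP, plus or minus 0.7 kcal/mol in eight cases of ten; the barriers themselves move at least twice as far: 6.0 kcal/mol in the median against 0.3 kcal/mol; the 0.7 kcal/mol comes from the spread of the gaps' moves and says nothing of the error of either level.

With 0.4 kcal/mol, the move of this pair's gap lies within the allowance of 0.7 kcal/mol; the pair's order holds: the trimethylsilyl member has the lower barrier at B3LYP-D3(BJ)/def2-SVP and at ωB97M-V/def2-TZVP.

How often such an estimate holds was counted on some computed cases of the class; for further cases it may hold less often.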